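`CC(=O)[C:5]#[N+:2][O-:6].CC/[CH:7]=[CH:3]/C`

C5 of `CC(=O)[C:5]#[N+:2][O-:6]` carries an acetyl group, whose carbonyl carbon is bonded directly to C5 and also bears a methyl group. C5 has no other substituent and is joined to N2 by a triple bond. N2 carries a formal positive charge, and O6, bonded to N2, carries a formal negative charge. The three reacting atoms of this molecule thus form a chain, with the acetyl group at its carbon end and an unsubstituted oxygen at the other end. The second molecule, `CC/[CH:7]=[CH:3]/C`, is an open chain of five carbons in which a double bond joins C3 and C7. Each of these two carbons bears one hydrogen. C3 also bears a methyl group and C7 an ethyl group, and these two groups are drawn on opposite sides of the double bond.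

The reaction as drawn is `CC(=O)[C:5]#[N+:2][O-:6].CC/[CH:7]=[CH:3]/C>>CC[C@@H:7]1[O:6][N:2]=[C:5](C(C)=O)[C@H:3]1C`. The new carbon-carbon bond C5-C3 forms and the new carbon-oxygen bond O6-C7 forms, so the two ends of the three-atom chain are joined to the two carbons of the double bond and a ring closes. In the same step, C3-C7 drops to a single bond and C5-N2 drops to a double bond.

The product, `CC[C@@H:7]1[O:6][N:2]=[C:5](C(C)=O)[C@H:3]1C`, has a five-membered ring of one oxygen, one nitrogen and three carbons, running O6, N2, C5, C3, C7 and back to O6. The acetyl group stays on C5, now a ring carbon doubly bonded to N2. The methyl group stays on C3, the ring carbon between C5 and C7. The ethyl group stays on C7, the ring carbon bonded to O6. C3 and C7 each keep their hydrogen and are drawn as stereocentres.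

As drawn, this reaction is a 1,3-dipolar cycloaddition of a nitrile oxide to an alkene; a card of that class is counted over 30 such reactions that we have computed ourselves, each with a path that joins its two ends; all of them pair a nitrile oxide with an (E)-1,2-disubstituted alkene, come from parent structures in which the group on the nitrile oxide's carbon and the (E) group across the double bond from the methyl group are varied, and have 9 to 11 non-hydrogen atoms in all. At ωB97M-V/def2-TZVP//B3LYP-D3(BJ)/def2-SVP in the gas phase, all energies are electronic; a barrier counts from the separated molecules. The card's median barrier is 11.7 kcal/mol, and eight of ten of its barriers lie between 8.8 kcal/mol and 14.7 kcal/mol. As an estimate for a member left out, the median of the others has a mean absolute error of 2.4 kcal/mol; for 43% of the members it lies within two kcal/mol. For this reaction the estimate, the median of the other members, is 11.9 kcal/mol. Calculated, the barrier is 9.9 kcal/mol. Among the card's barriers this one lies inside the span that holds eight of ten. The estimate is 2.0 kcal/mol too high; this miss is about as large as the card's mean error, 2.4 kcal/mol. At the saddle point, for C5-C3 the card's middle eight tenths run from 2.12 Å to 2.23 Å, the card's estimate is 2.19 Å, the calculated length 2.21 Å; for O6-C7 the card's middle eight tenths run from 2.19 Å to 2.61 Å, the card's estimate is 2.38 Å, the calculated length 2.58 Å. Judged by how far the bond changes have come, the transition state is early.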